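What the forecaster saw was this: `S(=O)(c1ccccc1)(N1c2c(cc([C@@H]3C[C@H]3[N:6](C3CC4(CCNCC4)C3)CCC[CH2:2][Br:7])cc2)CC1)=O>>c1c(S(=O)(N2c3c(CC2)cc([C@H]2[C@@H](C2)[N+:6]2(C4CC5(C4)CCNCC5)CCC[CH2:2]2)cc3)=O)cccc1.[Br-:7]`. It reasoned that the neutral reactant would give a separated cation and anion. This is a cyclisation in which an amine drives out bromide from its own chain.

What would that separation cost? The forecaster reasoned that nothing in the gas phase would ease the developing charges, which should make the barrier considerably higher. What might help the closure? The short chain should bring N6 to the back of C2 with ease, and C2 should be open to attack as an unhindered primary carbon. What might work against it? The forecaster expected the cyclopropyl and cyclobutyl groups on N6 to count against the attack, and it thought the cyclopropyl group would make the lone pair slightly less available. And the leaving group? Bromide should depart readily, and it might linger near the hydrogens of the forming ring to soften the cost of separation. The forecaster judged the remote piperidine amine and the sulfonamide too distant to help much. What would the transition state look like? The forecaster pictured much of the charge separated there, with C2-Br7 greatly stretched and N6-C2 longer than in the product but well formed. It concluded with a figure for the barrier and a length for each of these two bonds.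

Each of those items needs a number. The neural network potential OrbMol v2 produced both geometries and energies. Barriers start from the reactant-side minimum, as gas-phase free energy (298 K, 1 atm, low modes after Grimme).

How large is the barrier? The step carries a 27.7 kcal/mol barrier, and the blind guess of 24.0 kcal/mol for the barrier lies 3.7 kcal/mol under the calculated value. What separates the two sides of the reaction? The calculation assigns a 7.8 kcal/mol reaction energy between the path's two minima, the products lying together as an ion pair. The barrier comes from a single initial conformer.

What has to be known next is how much of each bond is present at the transition state. The Wiberg bond orders were computed with GFN2-xTB. The saddle point carries a bond order of 0.33 for N6-C2 at the transition state and a bond order of 0.55 for C2-Br7.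

Do the distances answer the same question? For the breaking bond, the reactant shows C2-Br7 at 1.95 Å in the path's first minimum. The saddle point has C2-Br7 measuring 2.50 Å in the transition state. The forecast of 2.60 Å for C2-Br7 is 0.10 Å longer than the calculated value.

The bond that forms needs its own comparison. The product has an N6-C2 distance of 1.52 Å in the path's last minimum. The transition state shows an N6-C2 length of 2.01 Å at the saddle. The forecast of 2.05 Å for N6-C2 is 0.04 Å longer than the calculated value. The potential mimics ωB97M-V/def2-TZVPD. The reaction energy is uphill only because nothing solvates the ions in the gas phase: in a polar solvent such a ring closure runs downhill, to the ammonium salt.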